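`CC(C)(C)[N:1]=[N+:2]=[N-:3].COC[CH:9]=[CH2:6]>>COC[C@H:9]1[N:3]=[N:2][N:1](C(C)(C)C)[CH2:6]1`

`Clc1ccc([N:1]=[N+:2]=[N-:3])cc1.COC[CH:9]=[CH2:6]>>COC[C@@H:9]1[N:3]=[N:2][N:1](c2ccc(Cl)cc2)[CH2:6]1`

Taken from left to right as drawn, the one reaction is a 1,3-dipolar cycloaddition of an azide to an alkene and so is the other.

One swap separates the two drawings: the tert-butyl member carries a tert-butyl group on N1, and the 4-chlorophenyl member carries a 4-chlorophenyl group on N1.

Left-hand side, two molecules each time. The azide is a chain N1, N2, N3, with a formal plus charge on N2 and a formal minus charge on N3. The alkene has a double bond between C6, a terminal methylene carbon, and C9, which bears the methoxymethyl group.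

Right-hand side, one molecule: a five-membered ring of N1, N2, N3, C9 and C6. The formal charges on N2 and N3 are gone.

Two bonds are new on the right: N1-C6 and N3-C9. C6-C9 drops to a single bond, and so does N1-N2. Neither is lost outright; both are ring bonds on the right.

Now the changed group. On the left it is bound to N1, the end nitrogen of the azide chain. On the right it is bound to N1 as a ring nitrogen, with N2 and C6 as its ring neighbours. In both members, then, the group sits directly on an atom whose bonds change, on each side. In the tert-butyl member, the atom on N1 is a carbon bearing three methyl groups. In the 4-chlorophenyl member, it is a benzene ring carbon, and the chlorine stands on the ring carbon opposite.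

Reaction energies are ranked with their signs, the more negative being the lower, and not ranked at 1.0 kcal/mol or less apart; right-hand side less left-hand side, taken between the separate, relaxed molecules of the two sides: that is either member's reaction energy; gas phase and electronic energy are common to the four reaction energies; structures are not part of the comparison: reactants and products are those optimised at B3LYP-D3(BJ)/def2-SVP for both levels.

At B3LYP/def2-SVP the reaction energy of the tert-butyl member is -20.0 kcal/mol and that of the 4-chlorophenyl member -24.2 kcal/mol; the two differ by 4.2 kcal/mol, with the 4-chlorophenyl member the lower.

The tert-butyl member has a reaction energy of -28.3 kcal/mol at B3LYP-D3(BJ)/def2-SVP, the 4-chlorophenyl member one of -31.2 kcal/mol: a difference of 2.9 kcal/mol, and the 4-chlorophenyl member lies lower.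

The difference, the 4-chlorophenyl member's reaction energy less the tert-butyl member's, is what a formal exchange would cost or give: the 4-chlorophenyl member's reaction forwards together with the tert-butyl member's backwards.

The tert-butyl member's reaction energy shifts by -8.3 kcal/mol between B3LYP/def2-SVP and B3LYP-D3(BJ)/def2-SVP; the 4-chlorophenyl member's shifts by -7.0 kcal/mol; with its sign, the difference is -4.2 kcal/mol before and -2.9 kcal/mol after the change, 1.3 kcal/mol apart.

The count for this class covers 490 pairs built from 505 reactions: 0.7 kcal/mol is the median size of a difference's change, 7.2 kcal/mol that of a reaction energy's shift; in eight pairs out of ten the change is 1.2 kcal/mol or less; ranking is possible at B3LYP/def2-SVP for 353 pairs: at B3LYP-D3(BJ)/def2-SVP the ranking comes out the same in 310, opposite in none, too close to call in 43; this pair was itself counted.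

If a further pair from the class is to be judged, the difference at B3LYP/def2-SVP is kept as the estimate at B3LYP-D3(BJ)/def2-SVP, with 1.2 kcal/mol either way covering eight cases out of ten; of the 353 ranked pairs the ranking survives in 310; one reaction energy alone shifts by 7.2 kcal/mol in the median, at least double the 0.7 kcal/mol of a difference; the 1.2 kcal/mol reflects how the differences scatter, not how accurate either level is.

This pair's own difference changes by 1.3 kcal/mol between the two settings, outside the rule's 1.2 kcal/mol; and the 4-chlorophenyl member keeps the lower reaction energy from B3LYP/def2-SVP to B3LYP-D3(BJ)/def2-SVP.

How often such an estimate holds was counted on some computed cases of the class; for further cases it may hold less often.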